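We read the structures before anything else, starting with the left-hand partner on the board. In `C/[C:2](=[S+:7]\[O-:9])C1CC1` the carbon C2 carries a methyl group and a cyclopropyl group, and it is double-bonded to S7, which has a formal positive charge. S7 in turn holds O9, which has a formal negative charge. The other partner, `[CH:8]#[C:3]C(F)(F)F`, has a triple bond between C3 and C8. C3 bears the trifluoromethyl group and C8 bears a hydrogen.

With labels on the reacting atoms, the step is `C/[C:2](C1CC1)=[S+:7]\[O-:9].FC(F)(F)[C:3]#[CH:8]>>C[C@:2]1(C2CC2)[S:7][O:9][C:3](C(F)(F)F)=[CH:8]1`. The step drawn here, read from left to right, is a 1,3-dipolar cycloaddition of a sulfine (a thiocarbonyl oxide) to an alkyne.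

Now we walk round the ring on the right-hand side. We meet C2, S7, O9, C3, C8 and then C2 again, a ring of five atoms. C2 keeps its methyl and cyclopropyl groups, C3 keeps the trifluoromethyl group, and C8 keeps its hydrogen. The drawing carries no formal charges on this side. Two new bonds form: C2-C8 joins the carbon of the left-hand partner to the hydrogen-bearing alkyne carbon, and O9-C3 joins the oxygen to the carbon with the trifluoromethyl group. C2-S7 drops to a single bond. C8-C3 is drawn triple on the left and double on the right.

That leaves questions for the board. Where on the path does the transition state lie? How high is the climb to it? And do the two new bonds change together, or one after the other?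

We fix the conventions before we write any numbers: unless something else is named, an energy here is an electronic energy at B3LYP-D3(BJ)/def2-SVP in the gas phase, and a barrier is counted from the complex of the two partners. For the bonds, the bond orders are of Wiberg's kind, in the IAO basis and the charges are IAO charges.

Let us look at the two pairs of atoms that are to bond, C2 with C8 and O9 with C3. 1% into the stretch of the path in which the bonds change, the electronic energy at B3LYP-D3(BJ)/def2-SVP in the gas phase stands at 8.4 kcal/mol above the complex of the two partners; C2-C8 is 2.70 Å long (bond order 0.05), O9-C3 is 2.46 Å long (0.07).

Next we turn to the saddle point. As for its place, the transition state lies at 39% of the stretch of the path in which the bonds change, and judged by how far the bond changes have come, the transition state is early. For the profile as a whole, the path runs in one stage.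

How high is that saddle point? The climb comes out as a barrier of 17.0 kcal/mol in electronic energy above the complex of the two partners at B3LYP-D3(BJ)/def2-SVP in the gas phase. Beside it stands a barrier of 23.8 kcal/mol in electronic energy above the complex of the two partners at ωB97M-V/def2-TZVP//B3LYP-D3(BJ)/def2-SVP in the gas phase.

Now we come to the two new bonds, each taken at the midpoint of its own change. In the calculation, C2-C8 reaches half of its change at 52% of the stretch of the path in which the bonds change, and O9-C3 reaches half of its change at 54% of that stretch.

We go on past the saddle point and read the same two pairs of atoms once again, with the ring of five atoms in view. 99% into the stretch of the path in which the bonds change, the electronic energy at B3LYP-D3(BJ)/def2-SVP in the gas phase stands at 36.6 kcal/mol below the complex of the two partners; C2-C8 is 1.63 Å long (bond order 0.95), O9-C3 is 1.39 Å long (1.03). The point at 99% of that stretch is not the path's end: its energy stands 21.4 kcal/mol above the minimum at the product end of the path. The calculation gives a reaction energy in electronic energy between the minima at the two ends of the path at B3LYP-D3(BJ)/def2-SVP in the gas phase that comes to -58.0 kcal/mol. The def2-SVP basis is too small for the bonds of oxidised sulfur. On the same geometries the more reliable ωB97M-V/def2-TZVP gives this step a reaction energy of -49.8 kcal/mol.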